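Start with what the forecaster could see, and what it could not. It had the structures, the bonds that change, the level, the medium and the question; it had no number from the calculation. You get the same view now: `C[B:6](C)[O:1][C:5](c1cccc(F)c1)=[CH2:2].[CH2:7]=[O:8]>>C[B:6](C)[O:8][CH2:7][CH2:2][C:5](c1cccc(F)c1)=[O:1]`. The step drawn here, read from left to right, is an aldol addition of a boron enolate to an aldehyde over a ring of six in which boron passes from the enolate's oxygen to the aldehyde's. Partner A is `[CH2:2]=[C:5]([O:1][B:6](C)C)c1cccc(F)c1`, which bears O1, C2, C5 and B6, and partner B is `[CH2:7]=[O:8]`, which bears C7 and O8.

What can you read off the drawing? C2 is the methylene end of the double bond to C5, and C5 carries O1 and the fluorinated phenyl ring. O1 is bonded to B6, and B6 keeps its two methyl groups on both sides of the arrow. C7 and O8 make up the carbonyl of partner B. Two bonds form, C2-C7 and B6-O8, and one breaks, O1-B6. C5-O1 rises to a double bond, C2-C5 drops to a single bond, and O8-C7 drops to a single bond.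

So what would you reason from that alone? The forecaster reasoned that O8 would coordinate to boron while C2 attacks C7. The forecaster assumed that O1 would become a ketone oxygen as it let go of boron. The forecaster judged that boron, a strong Lewis acid, should keep the assembly tight. The boron-oxygen contact should then be close to a dative bond, while C2-C7 would still be long. The forecaster argued that the step should release much energy, since a ketone carbonyl and a boron alkoxide would replace an enol ether and the carbonyl of formaldehyde. Formaldehyde was expected to be a very reactive electrophile, so the transition state should come early. The forecaster guessed a figure for the barrier above the separated molecules, and it guessed a length for each of the two forming bonds.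

Now the optimised saddle point, bond by bond. Take the new carbon-carbon bond. The structure has C2-C7 at 2.75 Å at the transition state, on the way to C2-C7 at 1.52 Å at the product end of the path. The blind forecast of 2.25 Å for C2-C7 at the transition state came out 0.50 Å too short.

What about boron? The calculation places B6-O8 at 1.72 Å, on the way to B6-O8 at 1.37 Å at the product end of the path. The blind forecast of 1.65 Å for B6-O8 at the transition state came out 0.07 Å too short, which counts as a hit. The bond that boron gives up comes with O1-B6 at 1.38 Å at the reactant end of the path and O1-B6 at 1.46 Å at the transition state. O1-B6 at the transition state, 1.46 Å, is shorter than B6-O8, 1.72 Å.

Next, the energies. Energies are given in electronic energy at B3LYP-D3(BJ)/def2-SVP in the gas phase, unless something else is named, and a barrier is counted from the separated molecules. How high is the saddle point? Take the complex of the two partners as the start: the calculation gives a barrier in electronic energy above the complex of the two partners at B3LYP-D3(BJ)/def2-SVP in the gas phase that comes to 4.0 kcal/mol. Counted from the complex of the two partners the barrier in electronic energy at B3LYP-D3(BJ)/def2-SVP in the gas phase is 7.3 kcal/mol higher than counted from the separated molecules. Keep basis-set superposition in mind: with a double-zeta basis, partners that sit close use each other's basis functions, so the complex and the saddle point both come out a few kcal/mol too low relative to the separated molecules. What does the climb cost the two partners, and what do they get back? The 20.7 kcal/mol of electronic energy to distort partner A, the 1.4 kcal/mol of electronic energy to distort partner B and the electronic interaction energy of -25.4 kcal/mol between them add up to the barrier of -3.3 kcal/mol in electronic energy above the separated molecules at B3LYP-D3(BJ)/def2-SVP in the gas phase. The blind forecast of 6.0 kcal/mol for the barrier in electronic energy above the separated molecules at B3LYP-D3(BJ)/def2-SVP in the gas phase came out 9.3 kcal/mol too high. The separated molecules first bind to the complex; the saddle point lies above that complex and below the separated molecules: hence the minus sign. For the full step the calculation has a reaction energy in electronic energy between the separate, relaxed molecules of the two sides at B3LYP-D3(BJ)/def2-SVP in the gas phase that comes to -36.7 kcal/mol.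

Now look inside the saddle point. The bond orders are of Wiberg's kind, in the IAO basis and the charges are IAO charges. Where does charge go? Partner B has given up 0.20 e of charge at the transition state, and partner A has taken up 0.20 e of charge at the transition state. And the frontier orbitals? The gap from the HOMO of partner B to the LUMO of partner A, 6.0 eV, is larger than the gap from the HOMO of partner A to the LUMO of partner B, 5.2 eV.

The saddle point has a single imaginary frequency of 104i cm-1. What moves in that mode? C2-C7 makes up 73% of the stretching of the three forming and breaking bonds in the imaginary mode, B6-O8 makes up 26% of the stretching of the three forming and breaking bonds in the imaginary mode, and O1-B6 makes up 1% of the stretching of the three forming and breaking bonds in the imaginary mode.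

How far have the bonds come? At the saddle point the three bonds that form and break carry a C2-C7 bond order of 0.11 at the transition state, a B6-O8 bond order of 0.52 and an O1-B6 bond order of 0.88. The bonds around them carry a C5-O1 bond order of 1.14, a C2-C5 bond order of 1.65 and an O8-C7 bond order of 1.73. Measured against the whole path, C2-C7 stands at 10% of its change in bond order, B6-O8 stands at 41% of its change in bond order, and O1-B6 stands at 23% of its change in bond order. At the transition state, B6-O8 is further along than C2-C7. Now the count across all three bonds. On average the three forming and breaking bonds stand at 25% of their change in bond order at the transition state. The blind forecast that the transition state would be early holds: the saddle point is early.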